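`C[C:8](C)=[C:6](N)[CH:2]=[O:4]`

One bond has to be made, C8-O4, and three have to change their order, C6-C8, C6-C2 and C2-O4, in the reaction `C[C:8](C)=[C:6](N)[CH:2]=[O:4]>>C[C:8]1(C)[O:4][CH:2]=[C:6]1N`. A carbon-oxygen bond forms, a carbon-carbon single bond becomes a double bond, a carbon-carbon double bond becomes a single bond and a carbon-oxygen double bond becomes a single bond: this step and the other members of its class, steps that start from one molecule, taken from a public data set and computed anew, share this pattern of bonds. Membership goes by the changing bonds and by which of them share an atom, not by what else the molecule bears; the largest member has 8 non-hydrogen atoms. The reactant is an open-chain aldehyde whose carbonyl carbon C2 is attached to the alkene carbon C6. C2 carries one hydrogen and a double bond to O4, which has no other neighbour. C6 carries an amino group and a double bond to C8, and C8 carries two methyl groups. The atoms O4, C2, C6 and C8 are linked in that sequence, with O4 and C8 at the two ends. The new C8-O4 bond joins these ends. C6-C8 drops to a single bond, C6-C2 rises to a double bond, and C2-O4 drops to a single bond. At the saddle point the reacting atoms form a ring of four atoms. The product is a four-membered cyclic ether: C8 is now a saturated ring carbon bearing O4 and its two methyl groups, and the new ring double bond joins C2, with its hydrogen, to C6, with its amino group. Measured from the minimum at the reactant end of the path, the two barriers share one level, B3LYP-D3(BJ)/def2-SVP in the gas phase, which also gave geometries and harmonic frequencies; in this class one molecule passes through the saddle point. No vibration is ever at rest; what all of them keep at absolute zero is the zero-point energy, and its change enters the barrier. This step has an electronic barrier of 51.6 kcal/mol; with zero-point energy it stands at 50.7 kcal/mol: a correction of -0.9 kcal/mol. Over 108 counted steps of the class: a median correction of -0.9 kcal/mol, -1.6 kcal/mol to -0.3 kcal/mol for four in five; this step's correction lies inside that range. With only the electronic barrier of a further step in hand: take off 0.9 kcal/mol, keep 0.7 kcal/mol as margin; at least four of five counted steps lay inside. Here: 50.7 kcal/mol with the median correction, 50.7 kcal/mol by the calculation: 0.0 kcal/mol apart, inside the margin.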